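As drawn, `Fc1c(F)c(F)c(/[C:4]([CH:9]=[CH2:3])=[CH:10]/[CH:6]=[CH:2]\[CH3:11])c(F)c1F>>Fc1c(F)c(F)c([C:4](=[CH:9]/[CH3:3])/[CH:10]=[CH:6]\[CH:2]=[CH2:11])c(F)c1F` places a pentafluorophenyl ring on C4 and a methyl group, C11 with H11 among its three hydrogens, on C2. The step drawn here, read from left to right, is a [1,7]-sigmatropic hydrogen shift.

The reactant, `[CH2:3]=[CH:9]/[C:4](=[CH:10]\[CH:6]=[CH:2]/[CH3:11])c1c(F)c(F)c(F)c(F)c1F`, holds three carbon-carbon double bonds outside the ring: C3-C9, C4-C10 and C2-C6, linked by the single bonds C4-C9 and C6-C10. Seven carbons make up the reacting chain, in the order C11, C2, C6, C10, C4, C9, C3, with the methyl carbon C11 at one end and the methylene end C3 at the other. C2, C6, C9 and C10 each bear one hydrogen. C4 bears none; its third substituent is the ring. The five fluorine atoms all stand on that ring, and no ring atom is among the reacting atoms. The double bond C2-C6 is drawn cis, with C10 and C11 on the same side of it. Across the double bond C4-C10, C6 and C9 likewise stand on the same side.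

The one bond that breaks is H11-C11, and the one new bond is H11-C3. Along the chain between these two carbons, every carbon-carbon bond changes its order: C11-C2 rises to a double bond, C2-C6 drops to a single bond, C6-C10 rises to a double bond, C10-C4 drops to a single bond, C4-C9 rises to a double bond, and C9-C3 drops to a single bond. In the product, `[CH2:11]=[CH:2]/[CH:6]=[CH:10]\[C:4](=[CH:9]/[CH3:3])c1c(F)c(F)c(F)c(F)c1F`, C3 is now a methyl carbon on C9, C11 is a methylene end, and the ring-bearing C4 has its double bond to C9.

In this class one molecule passes through the saddle point; level, geometries and harmonic frequencies: B3LYP-D3(BJ)/def2-SVP; an ideal gas, 298.15 K, 1 atm; barriers count from the reactant at its lowest located minimum. The Gibbs free energy of activation is the electronic barrier plus the changes in zero-point energy and thermal enthalpy, plus the entropy term, which is minus the temperature times the change in entropy. 22.5 kcal/mol in electronic energy, 21.9 kcal/mol in free energy: a correction of -0.6 kcal/mol. In the 333 reactions counted for this class the median correction is -0.6 kcal/mol, four in five from -1.4 kcal/mol to 0.0 kcal/mol; here it lies inside that range. What to try on a further reaction of the class: take off 0.6 kcal/mol, allow a margin of 0.8 kcal/mol; at least four cases in five stayed inside that. 22.5 kcal/mol less 0.6 kcal/mol leaves 21.9 kcal/mol; computed: 21.9 kcal/mol; the gap, 0.0 kcal/mol, lies inside the margin.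

How often such an estimate holds was counted on some computed cases of the class; for further cases it may hold less often.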